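On seeing `O=CCC#CCO` next to its two products, the forecaster thought of a hydrogen handed across a small ring while carbon monoxide comes off.

What the drawings themselves say is this. In the labelled reactant `OC[C:6]#[C:2][CH2:3][CH:9]=[O:1]`, the aldehyde carbon C9 carries H9 and the oxygen O1, and it is bonded to the methylene carbon C3. C3 is bonded to the alkyne carbon C2, and C2 is triply bonded to C6, which bears the hydroxymethyl group. On the product side stand `[O+:1]#[C-:9]` and `OC[CH:6]=[C:2]=[CH2:3]`. Two bonds break, C9-H9 and C3-C9, and one bond forms, C6-H9. The hydroxymethyl group is drawn the same on both sides.

The forecaster reasoned that the ring of reacting atoms would be a tight one for handing over a hydrogen. It reasoned that the alkyne would have to bend at C2 and at C6 to receive H9. It thought that making an allene out of an alkyne would add a cost of its own. From this the forecaster concluded that the barrier should lie above that of a simple pericyclic shift, but that it should lie below that of a homolytic cleavage. For the geometry, the forecaster pictured C3-C9 stretched beyond a normal single bond, and it pictured H9 sitting roughly between the carbon it leaves and the carbon it joins. The forecaster judged the cleavage and the hydrogen transfer to be about equally advanced, and it would place the transition state centrally for that reason and for the stability it ascribed to carbon monoxide.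

The saddle point and the energies at B97-D3/def2-mSVP are those of the data set of Grambow, Pattanaik and Green: electronic energies in the gas phase, each side as the set optimised it, the molecules of a side together as one complex. The set checked that the motion of the imaginary mode fits the bonds that change and reports no path followed down from the saddle point. Bond orders (Wiberg, IAO basis) and IAO charges are ours, at B3LYP-D3(BJ)/def2-SVP on the set's geometries, as is any energy named at that level.

At the saddle point the reacting atoms H9, C9, C3, C2 and C6 form a ring of five atoms. The new bond to hydrogen comes up for inspection here, and the optimised structure has C6-H9 measuring 1.42 Å at the transition state. On this distance, the forecast of 1.40 Å for C6-H9 came out 0.02 Å too short, which counts as a hit. For scale, the finished bond appears as C6-H9 measuring 1.09 Å in the products' complex. The bond that H9 gives up can be set beside it: C6-H9 at the transition state, 1.42 Å, and C9-H9, 1.42 Å, are about the same. In the aldehyde itself the calculation shows C9-H9 measuring 1.12 Å in the reactant.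

Next comes the carbon-carbon bond that lets carbon monoxide go. The two pictures give C3-C9 measuring 1.54 Å and C3-C9 measuring 2.00 Å at the transition state. The forecast of 2.10 Å for C3-C9 came out 0.10 Å too long, which counts as a hit.

Lengths are one gauge, bond orders another. For the two bonds that break, the bond order of C9-H9 at the transition state, 0.49, and that of C3-C9, 0.51, are about the same. The bond that forms shows a bond order of 0.39 for C6-H9 at the transition state. The carbon chain of the coming allene has a bond order of 2.29 for C6-C2 and a bond order of 1.40 for C2-C3, and the carbonyl shows a bond order of 2.23 for C9-O1. The charges on the hydrogen's two carbons can be read in pairs. The aldehyde carbon carries 0.28 e on C9 in the reactant and 0.24 e on C9 at the transition state. The receiving carbon carries -0.07 e on C6 in the reactant and -0.15 e on C6 at the transition state.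

How far has each bond come? Counted as shares, C3-C9 has made 48% of its change in bond order, and C6-H9 has made 43% of its change in bond order. For the aldehyde's bond to hydrogen, C9-H9 has made 46% of its change in bond order. Over the set, the three forming and breaking bonds have made 45% of their change in bond order on average. As to where the saddle point lies between the two sides, the blind forecast that the transition state would be central holds: the transition state is central.

The energies remain. The balance of the two sides comes out as a reaction energy of -1.4 kcal/mol. For the way back the calculation finds a reverse barrier of 38.2 kcal/mol above the products' complex. On the same geometries there is also a barrier of 43.9 kcal/mol above the reactant at B3LYP-D3(BJ)/def2-SVP//B97-D3/def2-mSVP. For the forward direction the data set has a barrier of 36.8 kcal/mol above the reactant. Against that number, the blind forecast of 48.0 kcal/mol for the barrier came out 11.2 kcal/mol too high.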